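`c1cc([C@@H:11]2[C@@H:3]3[CH:4]=[CH:2][C@@H:8]([CH:9]=[CH:1]3)[CH2:5]2)co1`

What becomes of C3-C11 and C8-C5 in `c1cc([C@@H:11]2[C@@H:3]3[CH:4]=[CH:2][C@@H:8]([CH:9]=[CH:1]3)[CH2:5]2)co1>>[cH:2]1[cH:4][cH:3][cH:1][cH:9][cH:8]1.c1cc([CH:11]=[CH2:5])co1`?

The step drawn here, read from left to right, is a retro-Diels-Alder loss of an alkene from a bicyclooctadiene to an arene.

What stands on the left? One molecule, a bicyclic diene with a furan ring as its substituent. Its bridgeheads are C3 and C8. Three two-carbon bridges join them: one through C4 and C2, one through C1 and C9, one through C11 and C5. C4-C2 and C9-C1 are drawn double, and C5-C11 is drawn single.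

What stands on the right? Two molecules. Benzene `[cH:2]1[cH:4][cH:3][cH:1][cH:9][cH:8]1` holds C3, C4, C2, C8, C9 and C1 in its ring. The vinylfuran `[CH2:5]=[CH:11]c1ccoc1` holds C11 and C5 as its vinyl group, which stands on a beta carbon of the furan ring.

Which bonds are gone? C3-C11 and C8-C5 break, and no other bond joins C11 or C5 to the atoms of the benzene ring.

Which bonds are new? No pair of atoms that is unbonded on the left is bonded on the right. C5-C11 rises to a double bond. C3-C4, C3-C1, C2-C8 and C8-C9 gain double-bond character, and C4-C2 and C9-C1, drawn double on the left, are ring bonds of benzene on the right.

What sits at the reacting atoms? C11 carries the furan ring and one hydrogen, C5 two hydrogens, and C3 and C8 one hydrogen each. On the left C3, C8 and C11 are drawn with a defined configuration. On the right no atom of either molecule has one, and C5 is a methylene end.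

Energies, geometries and harmonic frequencies alike come from B3LYP-D3(BJ)/def2-SVP, gas phase; throughout this class one molecule becomes two; both reaction energies are differences between the separate, relaxed molecules of the two sides, product side less reactant side.

The electronic reaction energy of this step, -9.1 kcal/mol, becomes -12.7 kcal/mol with zero-point energy: the correction amounts to -3.6 kcal/mol.

The correction is a change in zero-point energy, the energy that every vibration keeps even at absolute zero: one molecule ends as two, so some vibrations have turned into free motion, and the product side holds less zero-point energy.

For the 8,144 computed steps of whatever class in which one molecule becomes two, the largest with 24 non-hydrogen atoms, -3.8 kcal/mol is the median correction, and from -5.0 kcal/mol to -2.4 kcal/mol lie four in five; for any such step of a class not counted here: take 3.8 kcal/mol off its electronic reaction energy; margin 1.4 kcal/mol.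

Counting this class alone, 149 steps give a median correction of -4.4 kcal/mol, four in five between -4.9 kcal/mol and -3.6 kcal/mol; the step told here stands at the upper end of that range.

To estimate the reaction energy with zero-point energy of a further step of this class, take 4.4 kcal/mol off its electronic reaction energy and allow 0.8 kcal/mol, as far as that range reaches from the median; the two margins come from how far the corrections scatter; the error of the level itself is in neither.

On this step, by the count of molecules alone, -9.1 kcal/mol less 3.8 kcal/mol gives -12.9 kcal/mol, 0.2 kcal/mol from the computed -12.7 kcal/mol: inside the count's margin of 1.4 kcal/mol.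

The class's rule, worked likewise: -9.1 kcal/mol less 4.4 kcal/mol gives -13.5 kcal/mol, 0.8 kcal/mol from the computed -12.7 kcal/mol, inside the class's margin of 0.8 kcal/mol; the nearer estimate is the coarser one.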